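The bonds to make and to break can be read from `CC1(C(N(C(=N1)c1ccc(c(OC[CH:9]=[CH2:7])[c:8]1)OC)O)(C)C)C>>CC1(C)N=C(c2ccc(c3[c:8]2[C@H:9]([CH2:7])CO3)OC)N(O)C1(C)C`. C9-C8 forms, and no bond on the drawing breaks. C7-C9 falls to a single bond. Read left to right, the step is a five-membered ring closure by an aryl radical on an allyl group.

What sits on and beside the reacting atoms? C8 is the benzene ring carbon drawn as the radical centre. It lies between the ring carbon that carries the allyl oxygen and the ring carbon that carries the heterocycle, a five-membered ring with a carbon-nitrogen double bond, a hydroxyl group on its other nitrogen and four methyl groups. C9 is the inner alkene carbon, bearing one hydrogen and the methylene bound to oxygen. C7 is the terminal methylene, and in the product it carries the radical.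

Which atoms make up the new ring? In the product it holds C8, C9, the methylene, the oxygen and the ring carbon that carries this oxygen.

What does the alkene bond look like in the reactant? The computed structure shows C7-C9 of length 1.32 Å at the reactant end of the path.

How far apart are the two carbons of the new bond at the transition state, and what does C7-C9 measure there? The saddle point shows a C9-C8 length of 2.38 Å at the saddle point alongside C7-C9 measuring 1.34 Å in the transition structure.

And in the product? The two bonds appear with C9-C8 at 1.52 Å at the path's product end and C7-C9 measuring 1.49 Å at the product end of the path.

How high is the barrier to this closure, and what is the energy of the whole step? Here gas-phase electronic energy is meant, measured from the reactant-side minimum. Behind both geometries and energies stands OrbMol v2, which is a neural network potential. The calculation returns a barrier of 2.6 kcal/mol. The whole step comes with a -36.2 kcal/mol reaction energy between the two end minima. The path began from one starting conformer. The potential was built to copy ωB97M-V with def2-TZVPD.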